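Which bonds change in the step `[OH+]=C([CH:6]=[CH2:5])/[CH:1]=[CH:7]/[c:4]1ccc(Cl)cc1>>OC1=[CH:1][C@H:7]([c:4]2ccc(Cl)cc2)[CH2:5][CH+:6]1`, and how high is its barrier?

C5-C7 is the one bond to make, and no bond breaks as drawn. C5-C6 drops to a single bond, and C1-C7 drops to a single bond. The reactant is an open-chain cation: a central carbon carries an oxygen with one hydrogen and the formal positive charge, and two arms leave that carbon. One arm is a vinyl group, with C6 bonded to the central carbon and C5 as its methylene end. The other arm is the double bond between C1 and C7, with C1 bonded to the central carbon, and C7 carries the para-chlorophenyl group through its ring carbon C4. The chain from C5 to C7 runs through C6, the central carbon and C1, so a new bond between its two ends closes a ring.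

The product as drawn holds a five-membered carbon ring. Read around that ring, the atoms are the central carbon, C1, C7, C5 and C6. The central carbon now bears a neutral hydroxyl group and a double bond to C1. C7 is a ring carbon with one hydrogen, the para-chlorophenyl group still on it through C4, and C5 is a ring methylene. C6 has two carbon neighbours and one hydrogen, and the formal positive charge is drawn there. Neither side has an atom that the other lacks, so one cation turns into an isomeric cation. The remaining question is the barrier of this closure.

No structure was relaxed in a solvent: each number there rests on single points at the gas-phase geometries and is set against the gas phase; energies are electronic, at B3LYP-D3(BJ)/def2-SVP, the barrier counted from the minimum at the reactant end of the path; 0.5 kcal/mol or less counts as about the same. For this closure the calculation gives a barrier of 24.8 kcal/mol in the gas phase. The conductor-like model lowers the barrier by 3.4 kcal/mol in acetonitrile and lowers it by 1.9 kcal/mol in toluene. SMD lowers the barrier by 4.5 kcal/mol in acetonitrile and lowers it by 2.6 kcal/mol in toluene. Between the conductor-like model and SMD the barrier differs most for acetonitrile: by 1.1 kcal/mol, SMD's being the lower. By charge is meant the IAO charge. As drawn, the labelled atoms are C1 and C7 of the arm bearing the aryl group, C6 and C5 of the vinyl arm, and C4, the ring carbon of the para-chlorophenyl group bonded to C7; at them C5-C7 forms, C5-C6 drops to a single bond and C1-C7 drops to a single bond. The labelled atoms bear 0.14 e less charge, whatever its sign, at the transition state than at the reactant end of the path. In every 100 steps computed alike whose labelled atoms bear over 0.10 e less charge, signs aside, at the transition state, acetonitrile in the conductor-like model lowers the barrier in 31, raises it in 33 and leaves it about the same in 36: this step belongs to the 31 with the lower barrier; in SMD acetonitrile lowers this step's barrier.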